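Before any energy, what actually sits on the atoms that must react? In `CS[c:3]1o[cH:1][cH:5][cH:9]1`, C3 carries the methylthio group, C1 carries a hydrogen, and the ring oxygen joins the two. In `Clc1ccccc1[CH:8]=[O:7]`, C8 carries a hydrogen and a chlorophenyl group, and O7 is double-bonded to C8. The step as drawn is `CS[c:3]1o[cH:1][cH:5][cH:9]1.Clc1ccccc1[CH:8]=[O:7]>>CS[C@@:3]12O[C@@H:1]([CH:5]=[CH:9]1)[O:7][C@@H:8]2c1ccccc1Cl`. As drawn, from left to right, this step is a hetero-Diels-Alder reaction of a diene with a heterodienophile.

Which bonds have to change? C3-C8 forms and C1-O7 forms. In the drawn product, C9-C5 rises to a double bond, C3-C9 drops to a single bond, C5-C1 drops to a single bond and C8-O7 drops to a single bond. At the transition state, which is exo, the reacting atoms form a ring of six atoms. That saddle point and the minima on both sides were optimised at B3LYP-D3(BJ)/def2-SVP, and every other level here is a single point on those geometries.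

What has to be known next? How high is the barrier? What does each other level give for it? How far does each of those values lie from the value at the geometry's own level?

Here the level is B3LYP-D3(BJ)/def2-SVP in the gas phase, energies are told in electronic energy and a barrier is measured from the separated molecules, save where something else is named. The calculation gives a 22.7 kcal/mol barrier above the separated molecules, in electronic energy at B3LYP-D3(BJ)/def2-SVP in the gas phase. Is that number tied to its level? The first of the single points returns a 35.1 kcal/mol barrier above the separated molecules, in electronic energy at B3LYP/6-31G(d)//B3LYP-D3(BJ)/def2-SVP in the gas phase. The second brings a 22.4 kcal/mol barrier above the separated molecules, in electronic energy at M06-2X/6-311+G(d,p)//B3LYP-D3(BJ)/def2-SVP in the gas phase. The third yields an 18.8 kcal/mol barrier above the separated molecules, in electronic energy at PBE0-D3(BJ)/def2-SVP//B3LYP-D3(BJ)/def2-SVP in the gas phase. The fourth yields a 22.3 kcal/mol barrier above the separated molecules, in electronic energy at PBE0-D3(BJ)/def2-TZVP//B3LYP-D3(BJ)/def2-SVP in the gas phase.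

Now the other end of the path: what separates the two sides? For the geometry's own level, the value is a 7.0 kcal/mol reaction energy between the separate, relaxed molecules of the two sides, in electronic energy at B3LYP-D3(BJ)/def2-SVP in the gas phase. The first single point has a 16.6 kcal/mol reaction energy between the separate, relaxed molecules of the two sides, in electronic energy at B3LYP/6-31G(d)//B3LYP-D3(BJ)/def2-SVP in the gas phase. The second has a 2.3 kcal/mol reaction energy between the separate, relaxed molecules of the two sides, in electronic energy at M06-2X/6-311+G(d,p)//B3LYP-D3(BJ)/def2-SVP in the gas phase. The third has a -0.6 kcal/mol reaction energy between the separate, relaxed molecules of the two sides, in electronic energy at PBE0-D3(BJ)/def2-SVP//B3LYP-D3(BJ)/def2-SVP in the gas phase. The fourth has a 2.9 kcal/mol reaction energy between the separate, relaxed molecules of the two sides, in electronic energy at PBE0-D3(BJ)/def2-TZVP//B3LYP-D3(BJ)/def2-SVP in the gas phase.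

That leaves the distance of each barrier from the reference, taken in the same order. With B3LYP-D3(BJ)/def2-SVP as the reference, B3LYP/6-31G(d)//B3LYP-D3(BJ)/def2-SVP gives a barrier, counted from the separated molecules, that is 12.4 kcal/mol higher, in electronic energy in the gas phase. Next in line, with B3LYP-D3(BJ)/def2-SVP as the reference, M06-2X/6-311+G(d,p)//B3LYP-D3(BJ)/def2-SVP moves the barrier, counted from the separated molecules, by no more than 0.3 kcal/mol, in electronic energy in the gas phase: the two values count as about the same. What of the third? With B3LYP-D3(BJ)/def2-SVP as the reference, PBE0-D3(BJ)/def2-SVP//B3LYP-D3(BJ)/def2-SVP gives a barrier, counted from the separated molecules, that is 3.9 kcal/mol lower, in electronic energy in the gas phase. And the fourth? With B3LYP-D3(BJ)/def2-SVP as the reference, PBE0-D3(BJ)/def2-TZVP//B3LYP-D3(BJ)/def2-SVP moves the barrier, counted from the separated molecules, by no more than 0.4 kcal/mol, in electronic energy in the gas phase: the two values count as about the same.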